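`C[C:9](=[O:8])[CH:10]=[C:7]=[O:5].Brc1ccc([C:4]#[CH:3])cc1>>C[c:9]1[o:8][cH:3][c:4](-c2ccc(Br)cc2)[c:7](=[O:5])[cH:10]1`

`C[C:9](=[O:8])[CH:10]=[C:7]=[O:5].CC[C:4]#[CH:3]>>CC[c:4]1[c:7](=[O:5])[cH:10][c:9](C)[o:8][cH:3]1`

Taken from left to right as drawn, the one reaction is a [4+2] cycloaddition of an alpha-oxoketene with an alkyne to a 4H-pyran-4-one and so is the other.

Both reactions have the same alpha-oxoketene on the left-hand side, `C[C:9](=[O:8])[CH:10]=[C:7]=[O:5]`: C9 carries a methyl group and O8, and C10 links it to C7, which carries O5. Its partner on the left-hand side is in each case an alkyne with a hydrogen on C3 and the varied group on C4, `Brc1ccc([C:4]#[CH:3])cc1` in the 4-bromophenyl member and `CC[C:4]#[CH:3]` in the ethyl member. The right-hand side is one molecule, a six-membered ring with one oxygen among its ring atoms: `C[c:9]1[o:8][cH:3][c:4](-c2ccc(Br)cc2)[c:7](=[O:5])[cH:10]1` in the 4-bromophenyl member, `CC[c:4]1[c:7](=[O:5])[cH:10][c:9](C)[o:8][cH:3]1` in the ethyl member. In both reactions the right-hand side has two bonds that the left-hand side lacks: O8-C3 forms and C7-C4 forms, and the ring closes through O8, C3, C4, C7, C10 and C9. No bond breaks as drawn. What is gone is multiple bonding: O8-C9 drops to a single bond, C10-C7 drops to a single bond, and C3-C4 drops from a triple to a double bond, while C9-C10 rises to a double bond. The one group that is changed stands on C4: a 4-bromophenyl group in the 4-bromophenyl member, an ethyl group in the ethyl member. On each side it sits directly on an atom whose bonds change, and on the right-hand side that atom lies in the ring between C3 and C7. In the 4-bromophenyl member the bromine stands further off, on the phenyl ring position opposite the point of attachment to C4.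

Both reaction energies are defined alike: the difference between the separate, relaxed molecules of the two sides, with the left-hand side subtracted; reactants and products keep the structures optimised at B3LYP-D3(BJ)/def2-SVP, where their harmonic frequencies are computed as well; what is compared throughout is the reaction energy at B3LYP-D3(BJ)/def2-SVP in the gas phase; a difference of 1.0 kcal/mol or less is too close to call; above that, the lower reaction energy is the more negative or less positive one; the zero-point-corrected energy of a molecule is its electronic energy together with what its harmonic vibrations hold at absolute zero.

The 4-bromophenyl member has a reaction energy of -62.3 kcal/mol in electronic energy, the ethyl member one of -63.9 kcal/mol: a difference of 1.6 kcal/mol, and the ethyl member lies lower.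

Taken in the zero-point-corrected energy, the reaction energy is -56.6 kcal/mol in the 4-bromophenyl member's case and -58.0 kcal/mol in the ethyl member's; the two differ by 1.4 kcal/mol, with the ethyl member the lower.

The difference, the ethyl member's reaction energy less the 4-bromophenyl member's, is what a formal exchange would cost or give: the ethyl member's reaction forwards together with the 4-bromophenyl member's backwards.

The 4-bromophenyl member's reaction energy shifts by +5.7 kcal/mol between electronic energy and the zero-point-corrected energy; the ethyl member's shifts by +5.9 kcal/mol: the difference goes from -1.6 kcal/mol to -1.4 kcal/mol, a change of 0.2 kcal/mol.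

For 333 pairs from 229 reactions of the class, by size, reaction energies shift by 5.6 kcal/mol in the median and differences change by 0.1 kcal/mol; eight in ten differences change by no more than 0.3 kcal/mol; 217 pairs can be ranked in electronic energy, and in the zero-point-corrected energy the ranking is unchanged in 214, reversed in none and lost, as too close, in 3; this pair was itself counted.

If a further pair from the class is to be judged, the difference in electronic energy serves as the estimate in the zero-point-corrected energy, to within 0.3 kcal/mol eight times out of ten; the ranking is kept in 214 of 217 ranked pairs; for a single reaction energy the median shift is 5.6 kcal/mol, two times the difference's 0.1 kcal/mol or more; what is measured is the change of the kind of energy, not the error of the harmonic treatment.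

Carried over unchanged, this pair's difference would be off by 0.2 kcal/mol, within the 0.3 kcal/mol allowed; in electronic energy as in the zero-point-corrected energy, the lower reaction energy belongs to the ethyl member.

How often such an estimate holds was counted on some computed cases of the class; for further cases it may hold less often.

On the same geometries the more reliable ωB97M-V/def2-TZVP gives electronic reaction energies of -55.6 kcal/mol for the 4-bromophenyl member and -56.9 kcal/mol for the ethyl member.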